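Four bonds are at stake in `O=[C:5]1[C:3](O)=[C:2](O)[CH:6]1O>>O=[C:5]=[C:3](O)/[C:2](O)=[CH:6]/O`: C6-C5, C6-C2, C2-C3 and C3-C5. Its class: steps of two public data sets, computed anew, in which bonds between the same elements form, break and change their order in the same pattern. The reactant is a cyclobutenone, a four-membered carbon ring made up of C5, C3, C2 and C6. C5 is the carbonyl carbon of the ring: it carries a doubly bonded oxygen and has C3 and C6 as its ring neighbours. C3 and C2 are joined by the ring's double bond, and each of them bears a hydroxyl group. C6 is the saturated ring carbon; it bears one hydrogen and one hydroxyl group and closes the ring between C2 and C5. All four ring atoms are reacting atoms, and all four bonds of the ring change. As drawn, a single molecule gives a single isomer, and every bond to oxygen and to hydrogen is the same on both sides of the arrow. One bond breaks, no bond forms, and three bonds change their order. C6-C5 breaks, and the ring is lost. C6-C2 rises to a double bond. C2-C3 drops to a single bond. C3-C5 rises to a double bond. At the saddle point the reacting atoms form a ring of four atoms. The product is an open chain, a vinylketene, with a ketene unit at one end, in which C5 is doubly bonded both to its oxygen and to C3, and an enol double bond at the other end, between C2 and C6. As drawn, C3 and the oxygen on C6 stand trans across C2-C6. Both barriers are electronic energies in the gas phase, counted from the minimum at the reactant end of the path, on geometries from B3LYP-D3(BJ)/def2-SVP. This step's barrier is 24.3 kcal/mol at B3LYP/def2-SVP and 23.8 kcal/mol at B3LYP-D3(BJ)/def2-SVP: it moves by -0.5 kcal/mol. Its class, 40 steps computed alike, has a median of -0.4 kcal/mol for that change, with eight of ten from -0.7 kcal/mol to -0.1 kcal/mol: this step lies inside that span. In eight of ten or more of these steps the class's median, added to the barrier at B3LYP/def2-SVP, gave the barrier at B3LYP-D3(BJ)/def2-SVP to within 0.3 kcal/mol: on a next step of the class computed alike allow for that much. For this step too the sum came within the allowance: 23.9 kcal/mol, 0.1 kcal/mol from its barrier at B3LYP-D3(BJ)/def2-SVP; taken as it is, the barrier at B3LYP/def2-SVP misses that at B3LYP-D3(BJ)/def2-SVP by 0.5 kcal/mol; this step is one of the 40 steps counted.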